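Which bonds change when this peracid meets this ring, and how high is the barrier of the step?

In `N#CC1=CC(=O)[CH:1]=[CH:10]C1=O.C[C:6](=[O:4])[O:8][OH:2]>>N#CC1=CC(=O)[C@H:1]2[C@@H:10](C1=O)[O:2]2.C[C:6]([OH:4])=[O:8]`, the reacting carbons C1 and C10 are joined by a double bond, each bears one hydrogen, and each stands next to a ring carbonyl carbon. As drawn, from left to right, this step is an epoxidation of an alkene by a peracid (the Prilezhaev reaction).

The molecule on the left, `N#CC1=CC(=O)[CH:1]=[CH:10]C1=O`, is a six-membered ring with two carbonyl groups at opposite ring positions and two carbon-carbon double bonds. The cyano group stands on the other double bond, on the ring carbon bonded to the carbonyl carbon beside C10. It is therefore two bonds away from C10, and C1 and C10 carry no substituent of their own beyond the ring.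

The second molecule, `C[C:6](=[O:4])[O:8][OH:2]`, is peracetic acid. A methyl group sits on C6, C6 is doubly bonded to O4 and singly bonded to O8, O8 is bonded to O2, and O2 carries H2.

Three bonds form and two break. On the ring side, C1-O2 and C10-O2 form, O2-O8 breaks, and C1-C10 drops to a single bond. On the peracid side, O2-H2 breaks and H2-O4 forms, so H2 passes from O2 to O4. In the same step, C6-O4 drops to a single bond and O8-C6 rises to a double bond.

New in `N#CC1=CC(=O)[C@@H:1]2[O:2][C@@H:10]2C1=O` is a three-membered ring of C1, C10 and O2, fused to the six-membered ring, and C1 and C10 now each bear O2. The peracid ends as acetic acid, `C[C:6](=[O:8])[OH:4]`, with the former H2 on O4 and O8 as its carbonyl oxygen.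

Geometries from B3LYP-D3(BJ)/def2-SVP; on them electronic energies in the gas phase, barriers from the separated molecules. This step's barrier reads 18.1 kcal/mol at B3LYP-D3(BJ)/def2-SVP and 21.0 kcal/mol at B3LYP-D3(BJ)/def2-TZVP, a move by +2.9 kcal/mol. That move has a median of +1.9 kcal/mol in its class (149 steps computed alike) and runs from +0.8 kcal/mol to +3.1 kcal/mol in eight of ten: this step lies inside that span. A next step of this class computed alike: its barrier at B3LYP-D3(BJ)/def2-SVP plus the class's median, give or take 1.2 kcal/mol, is what to expect at B3LYP-D3(BJ)/def2-TZVP: it held in eight of ten or more of these steps. Tried on this step: 20.0 kcal/mol expected, 21.0 kcal/mol found at B3LYP-D3(BJ)/def2-TZVP: off by 1.0 kcal/mol, inside the allowance.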